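`Br[C:8]#[N+:5][O-:9].CC(C)(C)/[CH:2]=[CH:3]/[N+](=O)[O-]`

Let us start with the bonds. C8-C2 forms and O9-C3 forms; these are the two new bonds, and nothing is marked as breaking. We draw the partners side by side: `Br[C:8]#[N+:5][O-:9]`, where C8 carries the bromine and is drawn triply bonded to N5, with O9 at the other end, and `CC(C)(C)/[CH:2]=[CH:3]/[N+](=O)[O-]`, where C2 carries the tert-butyl group and C3 the nitro group. In the product `CC(C)(C)[C@@H:2]1[C:8](Br)=[N:5][O:9][C@H:3]1[N+](=O)[O-]` the atoms C2, C8, N5, O9 and C3 make up a five-membered ring. C8-N5 drops to a double bond, and C2-C3 drops to a single bond. At the saddle point the reacting atoms form a ring of five atoms.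

The saddle point and the minima on both sides were optimised at B3LYP-D3(BJ)/def2-SVP in the gas phase, and every other level is a single point on those geometries. Before any energy goes on the board we fix our convention: barriers are counted from the separated molecules; unless something else is named they are given in electronic energy, in the gas phase, at B3LYP-D3(BJ)/def2-SVP.

What does a change of level do to the height of this one saddle point? Which way does each change go, and by how much?

We take the levels name by name. We begin with the same family in the other basis set: in electronic energy in the gas phase, the change from B3LYP-D3(BJ)/def2-SVP to B3LYP/6-31G(d)//B3LYP-D3(BJ)/def2-SVP raises the barrier, counted from the separated molecules, by 7.5 kcal/mol (this shift includes the effect of dropping the dispersion correction). With the dispersion term kept in the name, in electronic energy in the gas phase, the change from B3LYP-D3(BJ)/def2-SVP to B3LYP-D3(BJ)/6-31G(d)//B3LYP-D3(BJ)/def2-SVP lowers the barrier, counted from the separated molecules, by 2.2 kcal/mol.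

Then come the two levels of the next family. For the one, in electronic energy in the gas phase, the change from B3LYP-D3(BJ)/def2-SVP to M06-2X/6-31G(d)//B3LYP-D3(BJ)/def2-SVP raises the barrier, counted from the separated molecules, by 3.9 kcal/mol. For the other, in electronic energy in the gas phase, the change from B3LYP-D3(BJ)/def2-SVP to M06-2X/def2-TZVP//B3LYP-D3(BJ)/def2-SVP raises the barrier, counted from the separated molecules, by 8.7 kcal/mol.

One level remains on our board, and here in electronic energy in the gas phase, the change from B3LYP-D3(BJ)/def2-SVP to PBE0-D3(BJ)/def2-SVP//B3LYP-D3(BJ)/def2-SVP moves the barrier, counted from the separated molecules, by 0.8 kcal/mol, which counts as about the same.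

Now we write the heights themselves under the arrows: on the geometries optimised at B3LYP-D3(BJ)/def2-SVP, the saddle point's and those of the minima on both sides, the barrier in electronic energy above the separated molecules in the gas phase comes to 6.4 kcal/mol at B3LYP-D3(BJ)/def2-SVP, 13.9 kcal/mol at B3LYP/6-31G(d), 4.3 kcal/mol at B3LYP-D3(BJ)/6-31G(d), 10.3 kcal/mol at M06-2X/6-31G(d), 15.1 kcal/mol at M06-2X/def2-TZVP and 7.3 kcal/mol at PBE0-D3(BJ)/def2-SVP.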